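`C=[CH:3][O:8][C:2](=C)[N:1](N)O`

Double bonds to methylene ends on C2 and C3, an oxygen bridge between those two carbons, and amino and hydroxyl groups on N1 mark the reactant in `C=[CH:3][O:8][C:2](=C)[N:1](N)O>>C=[C:2]=[O:8].C=[CH:3][N:1](N)O`. This step is classed by the bonds that change in it: a carbon-nitrogen bond forms, a carbon-nitrogen bond breaks, a carbon-oxygen bond breaks and a carbon-oxygen single bond becomes a double bond; the other members are steps that start from one molecule, taken from two public data sets and computed anew, that share this pattern. The sorting looks at the changing bonds and at which of them share an atom, at nothing beyond in the molecule; the members hold up to 10 non-hydrogen atoms. The reactant is one open-chain molecule, and no atom in it carries a formal charge. C3 belongs to a vinyl group and holds one hydrogen; apart from its methylene partner, its one neighbour is O8. C2 holds no hydrogen and has three neighbours: its methylene carbon, O8 and N1. O8 has two neighbours, C2 and C3, and is an ether oxygen between two alkene carbons. N1 has three neighbours: C2 and the two nitrogen-bound groups named above. In the same step, N1-C3 forms, C3-O8 breaks, N1-C2 breaks and C2-O8 rises to a double bond. At the saddle point, the reacting atoms N1, C2, O8 and C3 form a ring of four atoms. The one molecule gives two: ketene, `C=[C:2]=[O:8]`, in which C2 now bears double bonds to O8 and to its methylene carbon, and `C=[CH:3][N:1](N)O`, in which the vinyl carbon C3 now bears N1.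

Gas phase, electronic energies, barriers from the minimum at the reactant end of the path; the geometries come from B3LYP-D3(BJ)/def2-SVP. The barrier of this step: 49.1 kcal/mol at M06-2X/def2-TZVP; 46.3 kcal/mol at ωB97M-V/def2-TZVP; the move, -2.8 kcal/mol. That move has a median of -2.5 kcal/mol in its class (128 steps computed alike) and runs from -3.8 kcal/mol to -1.5 kcal/mol in eight of ten: this step lies inside that span. The barrier at ωB97M-V/def2-TZVP of a next step computed alike is estimated by its barrier at M06-2X/def2-TZVP with the class's median added, give or take 1.3 kcal/mol: it held in eight of ten or more of these steps. Taken as it is, this step's barrier at M06-2X/def2-TZVP misses the one at ωB97M-V/def2-TZVP by 2.8 kcal/mol; the sum with the median, 46.6 kcal/mol, is 0.3 kcal/mol off, within the allowance. This step belongs to the 128 steps counted.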